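Start with the sulfine `O=C(C(F)(F)F)[C:4](C(=O)C(F)(F)F)=[S+:8][O-:5]`. C4 carries two trifluoroacetyl groups and is double-bonded to S8. S8 bears a formal plus charge and is bonded to O5, which bears a formal minus charge. The chain runs from C4 through S8 to O5, with C4 and O5 at its two ends. The partner is the alkyne `CC(=O)[C:2]#[CH:9]`. C2 carries an acetyl group, and C9, at the other end of the triple bond, carries a hydrogen and nothing else. The two alkyne carbons therefore have different groups on them.

The drawn product is `CC(=O)[C:2]1=[CH:9][O:5][S:8][C:4]1(C(=O)C(F)(F)F)C(=O)C(F)(F)F`. As drawn, from left to right, this step is a 1,3-dipolar cycloaddition of a sulfine (a thiocarbonyl oxide) to an alkyne.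

Two bonds form, C4-C2 and O5-C9. The drawing joins the carbon with the two trifluoroacetyl groups to the carbon with the acetyl group, so these two carbons end up as neighbours. C4 now has four single bonds: to S8, to C2 and to the two trifluoroacetyl carbons. C4-S8 drops to a single bond, C2-C9 is drawn as a double bond, and C9 keeps its hydrogen. S8 stays joined to O5. The product ring has five atoms: three carbons, an oxygen and a sulfur. The formal charges are gone from the drawing.

Now for the path. In what follows, unless something else is named, barriers are counted from the complex of the two partners and given in electronic energy, in the gas phase, at B3LYP-D3(BJ)/def2-SVP. Also, by bond order is meant the Wiberg bond order in the IAO basis. Along the path the bonds change in one stage.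

The pairs to watch are C4 with C2 and O5 with C9: at 24% of the stretch of the path in which the bonds change, the electronic energy at B3LYP-D3(BJ)/def2-SVP in the gas phase is 17.3 kcal/mol above the complex of the two partners, with C4-C2 at 2.49 Å (bond order 0.14), O5-C9 at 2.10 Å (0.23).

Where does the transition state lie? The transition state is reached at 36% of the stretch of the path in which the bonds change.

How high is that top? The climb comes out as a 19.2 kcal/mol barrier above the complex of the two partners, in electronic energy at B3LYP-D3(BJ)/def2-SVP in the gas phase. Beside it stands a 27.6 kcal/mol barrier above the complex of the two partners, in electronic energy at ωB97M-V/def2-TZVP//B3LYP-D3(BJ)/def2-SVP in the gas phase.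

How far have the two forming bonds come there in bond order? At the transition state the two forming bonds stand, on average, at 31% of their change in bond order; under 40% counts as early and over 60% as late, so it is early; the per cent of the stretch measures something else, the place on the way.

Then C4-C2 and O5-C9 call for a second look: at 49% of the stretch of the path in which the bonds change, the electronic energy at B3LYP-D3(BJ)/def2-SVP in the gas phase is 15.2 kcal/mol above the complex of the two partners, with C4-C2 at 2.24 Å (bond order 0.41), O5-C9 at 1.74 Å (0.67).

From the point at 49% of that stretch the energy has 76.0 kcal/mol yet to fall to the minimum at the product end of the path. The calculation finds a reaction energy of -60.8 kcal/mol between the minima at the two ends of the path, in electronic energy at B3LYP-D3(BJ)/def2-SVP in the gas phase. The def2-SVP basis is too small for the bonds of oxidised sulfur. With the geometries unchanged, a better level, ωB97M-V/def2-TZVP, gives this step a reaction energy of -53.7 kcal/mol.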